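Before any number, what do the structures as drawn say? The reactant `O=C(O)/[C:9]([OH:4])=[CH:6]/C[CH:1]=[O:7]` carries a hydroxyl group, O4-H4, on the alkene carbon C9, and the same carbon bears a carboxylic acid group. The other alkene carbon, C6, is joined through one methylene group to the aldehyde carbon C1, whose oxygen is O7. The product `O=C(O)[C:9](=[O:4])[CH:6]1C[CH:1]1[OH:7]` holds a ring of three carbons: C6, the methylene carbon and C1.

What has to happen to get from one to the other? C1-C6 forms, and this closes the small carbon ring. O4-H4 breaks and O7-H4 forms, so the hydrogen passes from the oxygen on C9 to the oxygen of the former aldehyde. C9-C6 drops to a single bond, C9-O4 rises to a double bond, and C1-O7 drops to a single bond. The enol becomes a ketone next to the acid group, and the aldehyde becomes an alcohol on the new ring. At the saddle point the reacting atoms form a ring of six atoms: C1, C6, C9, O4, H4 and O7.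

Where do the geometries come from? The saddle point and the minima on both sides of it were optimised at B3LYP-D3(BJ)/def2-SVP in the gas phase; every other level is a single point on those structures. A sceptic needs the convention spelled out before taking any energy: unless something else is named, an energy here is an electronic energy at B3LYP-D3(BJ)/def2-SVP in the gas phase, and a barrier is counted from the minimum at the reactant end of the path.

Three things are open. How much of the barrier rests on the dispersion term? What does a change of level do to the barrier? And how high is the barrier at each level?

The dispersion term comes up at once, being part of the geometry's own level: at B3LYP-D3(BJ)/def2-SVP, in electronic energy, the D3(BJ) dispersion term moves the barrier, counted from the minimum at the reactant end of the path, by 0.5 kcal/mol, which counts as about the same.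

Then the change to another level with the structures kept. For the one, set against B3LYP-D3(BJ)/def2-SVP, M06-2X/def2-TZVP//B3LYP-D3(BJ)/def2-SVP moves the barrier, counted from the minimum at the reactant end of the path, by 0.4 kcal/mol, which counts as about the same, both in electronic energy in the gas phase. For the other, set against B3LYP-D3(BJ)/def2-SVP, ωB97M-V/def2-TZVP//B3LYP-D3(BJ)/def2-SVP moves the barrier, counted from the minimum at the reactant end of the path, by 0.6 kcal/mol, which counts as about the same, both in electronic energy in the gas phase.

A shift says nothing about the height it is applied to, and that question remains. With the levels taken in that order, keeping the structures of the saddle point and of the minima on both sides as B3LYP-D3(BJ)/def2-SVP gave them, the barrier in electronic energy above the minimum at the reactant end of the path in the gas phase is 16.3 kcal/mol at B3LYP-D3(BJ)/def2-SVP, 16.8 kcal/mol at B3LYP/def2-SVP, 15.9 kcal/mol at M06-2X/def2-TZVP and 16.9 kcal/mol at ωB97M-V/def2-TZVP.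

What of the energy between the two ends of the path? The geometry's own level yields a reaction energy in electronic energy between the minima at the two ends of the path at B3LYP-D3(BJ)/def2-SVP in the gas phase that comes to 10.9 kcal/mol. Leaving out the dispersion term, one finds a reaction energy in electronic energy between the minima at the two ends of the path at B3LYP/def2-SVP//B3LYP-D3(BJ)/def2-SVP in the gas phase that comes to 11.0 kcal/mol. The next single points have a reaction energy in electronic energy between the minima at the two ends of the path at M06-2X/def2-TZVP//B3LYP-D3(BJ)/def2-SVP in the gas phase that comes to 6.0 kcal/mol. The remaining level returns a reaction energy in electronic energy between the minima at the two ends of the path at ωB97M-V/def2-TZVP//B3LYP-D3(BJ)/def2-SVP in the gas phase that comes to 7.5 kcal/mol.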